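Two bonds have to be made in `CC[C:9]#[N+:8][N-:4]C.FC[C:2]#[CH:6]>>CC[c:9]1[n:8][n:4](C)[c:2](CF)[cH:6]1`: C9-C6 and N4-C2. None has to be broken outright, as drawn: the triple bonds C9-N8 and C6-C2 of the two starting molecules stay on as ring bonds in the product, and N8 stays joined to N4. The step drawn here, read from left to right, is a 1,3-dipolar cycloaddition of a nitrile imine to an alkyne. Looking at the product, I see the ethyl group on C9, the methyl group on N4, the fluoromethyl group on C2 and the hydrogen on C6. At the saddle point the reacting atoms form a ring of five atoms.

That saddle point and the minima on both sides were optimised at B3LYP-D3(BJ)/def2-SVP. The other two levels, M06-2X/6-31G(d) and PBE0-D3(BJ)/def2-TZVP, are single points on those geometries. Anyone planning this reaction wants plain answers to a few questions. How high is the barrier? How far does that number differ from level to level? And what does the whole step give back?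

Throughout, energies are given in electronic energy at B3LYP-D3(BJ)/def2-SVP in the gas phase and a barrier is counted from the separated molecules, unless something else is named. Take the shifts in turn, one single point after the other. To begin with, going from B3LYP-D3(BJ)/def2-SVP to M06-2X/6-31G(d)//B3LYP-D3(BJ)/def2-SVP, in electronic energy in the gas phase, raises the barrier, counted from the separated molecules, by 1.8 kcal/mol. Then, going from B3LYP-D3(BJ)/def2-SVP to PBE0-D3(BJ)/def2-TZVP//B3LYP-D3(BJ)/def2-SVP, in electronic energy in the gas phase, raises the barrier, counted from the separated molecules, by 1.5 kcal/mol. For the barriers themselves, with the saddle point and the minima on both sides kept as optimised at B3LYP-D3(BJ)/def2-SVP, the barrier in electronic energy above the separated molecules in the gas phase comes to 0.6 kcal/mol at B3LYP-D3(BJ)/def2-SVP, 2.4 kcal/mol at M06-2X/6-31G(d) and 2.1 kcal/mol at PBE0-D3(BJ)/def2-TZVP.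

The separated molecules are one place to count from, and the complex of the two partners is another. How does the climb look from that second starting point? Here the calculation has a barrier of 7.0 kcal/mol at B3LYP-D3(BJ)/def2-SVP in the gas phase, in electronic energy, above the complex of the two partners. Set against the count from the separated molecules, counted from the complex of the two partners the barrier in electronic energy at B3LYP-D3(BJ)/def2-SVP in the gas phase is 6.4 kcal/mol higher than counted from the separated molecules. Keep basis-set superposition in mind: with a double-zeta basis, partners that sit close use each other's basis functions, so the complex and the saddle point both come out a few kcal/mol too low relative to the separated molecules.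

Now the whole step, from the two starting molecules to the ring product. The step comes out with a reaction energy of -114.8 kcal/mol at B3LYP-D3(BJ)/def2-SVP in the gas phase, in electronic energy, between the separate, relaxed molecules of the two sides. Next in the same order of levels stands a reaction energy of -120.0 kcal/mol at M06-2X/6-31G(d)//B3LYP-D3(BJ)/def2-SVP in the gas phase, in electronic energy, between the separate, relaxed molecules of the two sides. The remaining single point gives a reaction energy of -117.8 kcal/mol at PBE0-D3(BJ)/def2-TZVP//B3LYP-D3(BJ)/def2-SVP in the gas phase, in electronic energy, between the separate, relaxed molecules of the two sides. Outside that comparison, ωB97M-V/def2-TZVP, which benchmarks usually find more accurate, gives this step a reaction energy of -115.6 kcal/mol on the same geometries.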